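`C[C:9](C)=[S+:6][O-:5].FC(F)(F)c1ccc([C:8]#[CH:1])cc1>>C[C:9]1(C)[S:6][O:5][C:8](c2ccc(C(F)(F)F)cc2)=[CH:1]1`

`C[C:9](C)=[S+:6][O-:5].c1ccc([C:8]#[CH:1])nc1>>C[C:9]1(C)[S:6][O:5][C:8](c2ccccn2)=[CH:1]1`

The two reactions shown share their class: either one, taken from left to right as drawn, is a 1,3-dipolar cycloaddition of a sulfine (a thiocarbonyl oxide) to an alkyne.

Both members share the sulfine on the left-hand side and the changes at the labelled atoms C1, C8, C9, S6 and O5. On the left of each stands the sulfine, with two methyl groups on C9, a double bond C9-S6, and O5 bonded to S6; S6 bears a formal positive charge and O5 a formal negative charge. Beside it stands an alkyne with the triple bond C1-C8 and a hydrogen on C1. On the right of each stands one neutral molecule containing a ring of five atoms: C9, S6, O5, C8 and C1. Two bonds are new on the right-hand side: C9-C1 and O5-C8. No pair of atoms bonded on the left-hand side is unbonded on the right. The C9-S6 double bond drops to a single bond, and the C1-C8 triple bond is a double bond on the right.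

The members differ in one group, the one on C8. In the 4-(trifluoromethyl)phenyl member it is a benzene ring whose trifluoromethyl group stands para to the ring carbon bonded to C8. In the 2-pyridyl member it is a pyridine ring whose nitrogen is next to the ring carbon bonded to C8. On the left-hand side this group is on the alkyne carbon C8, and on the right-hand side on the ring atom C8, now also bonded to O5; on each side it is attached directly to an atom whose bonds change.

Reaction energies are ranked with their signs, the more negative being the lower, and not ranked at 1.0 kcal/mol or less apart; the structures of reactants and products were optimised once, in the gas phase, and both media use them; the level B3LYP-D3(BJ)/def2-SVP and electronic energy are common to the four reaction energies; one definition serves both members: right-hand side less left-hand side, taken between the separate, relaxed molecules of the two sides.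

In the gas phase the reaction energy of the 4-(trifluoromethyl)phenyl member is -60.1 kcal/mol and that of the 2-pyridyl member -63.7 kcal/mol: a difference of 3.6 kcal/mol, and the 2-pyridyl member lies lower.

The 4-(trifluoromethyl)phenyl member has a reaction energy of -55.2 kcal/mol in a conductor-like polarizable continuum model of acetonitrile, the 2-pyridyl member one of -57.2 kcal/mol, so that the 2-pyridyl member lies 2.0 kcal/mol lower.

Run the 2-pyridyl member's reaction forwards and the 4-(trifluoromethyl)phenyl member's backwards, on paper: the energy of that exchange is the 2-pyridyl member's reaction energy less the 4-(trifluoromethyl)phenyl member's.

On going from the gas phase to the conductor-like model of acetonitrile the reaction energy of the 4-(trifluoromethyl)phenyl member shifts by +4.9 kcal/mol, the one of the 2-pyridyl member by +6.5 kcal/mol; the difference reads -3.6 kcal/mol in the gas phase and -2.0 kcal/mol in the conductor-like model of acetonitrile and so changes by 1.6 kcal/mol.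

The count for this class covers 566 pairs built from 461 reactions: a pair's difference changes by a median of 0.5 kcal/mol, against 4.7 kcal/mol for a reaction energy alone, both as sizes; in eight pairs out of ten the change is 1.0 kcal/mol or less; 435 pairs can be ranked in the gas phase, and in the conductor-like model of acetonitrile the ranking is unchanged in 411, reversed in 1 and lost, as too close, in 23; this pair is part of that count.

Given a further pair from this class, take the difference as it stands in the gas phase and use that value in the conductor-like model of acetonitrile: eight pairs out of ten stay within 1.0 kcal/mol; the lower member stays the lower in 411 of 435 pairs that can be ranked; the 0.5 kcal/mol of a difference compares with 4.7 kcal/mol for a reaction energy on its own: at least double; what is measured is the change of medium, not the error of the continuum model.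

For this pair the rule is off by 1.6 kcal/mol, a miss outside the 1.0 kcal/mol that covers eight pairs in ten; the ranking is the same both times: the 2-pyridyl member lies lower in the gas phase and in the conductor-like model of acetonitrile.

How often such an estimate holds was counted on some computed cases of the class; for further cases it may hold less often.

Oxidised sulfur needs a larger basis than def2-SVP. B3LYP-D3(BJ)/def2-SVP puts the gas-phase reaction energies too low: on the same geometries ωB97M-V/def2-TZVP gives -48.8 kcal/mol for the 4-(trifluoromethyl)phenyl member and -51.9 kcal/mol for the 2-pyridyl member.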